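`CS/[CH:1]=[CH:9]/[CH:4]=[CH2:3].c1coc([CH:2]=[O:6])n1`

The question is what the exchange of the oxazol-2-yl group on C2 for an acetoxymethyl group does to the barrier of the addition of a diene to an aldehyde, and what the transition state of each member looks like.

The answer begins with the drawing. The diene `[CH2:3]=[CH:4]/[CH:9]=[CH:1]/SC` has a methylthio group on its end carbon C1, and its other end is the methylene carbon C3. The aldehyde `[O:6]=[CH:2]c1ncco1` has the oxazol-2-yl group on its carbonyl carbon C2, and the aldehyde `CC(=O)OCC=O` has the acetoxymethyl group there. The reaction is drawn as `CS/[CH:1]=[CH:9]/[CH:4]=[CH2:3].c1coc([CH:2]=[O:6])n1>>CS[C@@H:1]1[CH:9]=[CH:4][CH2:3][C@H:2](c2ncco2)[O:6]1`. C3-C2 and C1-O6 are the two bonds that form, and a ring of six atoms closes. The varied group stands directly on C2, an atom that gains a bond. The oxazol-2-yl ring joins C2 through the ring carbon between its nitrogen and its oxygen, while the acetoxymethyl group joins C2 through a methylene carbon that bears the ester oxygen.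

The forecaster reasoned that the barrier would depend on how well the group on C2 would lower the empty orbital of the carbonyl group. The acetoxymethyl group would act only through its bonds, with its ester oxygen withdrawing inductively. The oxazol-2-yl ring should be conjugated with the carbonyl group and should pull electron density out of it. That conjugation might also stabilise the starting aldehyde, but the forecaster judged that the electronic gain would outweigh this loss. The forecaster expected the oxazol-2-yl member to have the lower barrier and expected a clear gap between the two.

The level is ωB97M-V/def2-TZVP//B3LYP-D3(BJ)/def2-SVP in the gas phase, the energies are given in electronic energy and a barrier is counted from the separated molecules, unless something else is named. The blind forecast that the oxazol-2-yl member would have the lower barrier holds: the barrier in electronic energy above the separated molecules at ωB97M-V/def2-TZVP//B3LYP-D3(BJ)/def2-SVP in the gas phase for the acetoxymethyl member, 19.1 kcal/mol, is higher than that for the oxazol-2-yl member, 17.5 kcal/mol. As for the size of the difference, the blind forecast of 2.0 kcal/mol for the gap by which the oxazol-2-yl member would lie below the other, both barriers taken in electronic energy above the separated molecules at ωB97M-V/def2-TZVP//B3LYP-D3(BJ)/def2-SVP in the gas phase, came out 0.4 kcal/mol too large, which counts as a hit. Across the one change on C2, the calculation finds that the barrier in electronic energy above the separated molecules at ωB97M-V/def2-TZVP//B3LYP-D3(BJ)/def2-SVP in the gas phase of the oxazol-2-yl member lies 1.6 kcal/mol below that of the acetoxymethyl member.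

Now the transition states. The reacting atoms of each member form a ring of six atoms there, in an endo shape. For the bonds and charges, by bond order is meant the Wiberg bond order in the IAO basis, by charge the IAO charge, at B3LYP-D3(BJ)/def2-SVP.

The bond to ask about next is C3-C2, which ends on the carbon bearing the varied group. The two members are about the same in the share of its change in bond order that C3-C2 has made and the charge on C3, all at the transition state. The other new bond is C1-O6, which closes on the oxygen of the same carbonyl group. The share of its change in bond order that C1-O6 has made at the transition state of the acetoxymethyl member, 22%, is smaller than that at the transition state of the oxazol-2-yl member, 30%. At the transition state of the oxazol-2-yl member, C3-C2 is further along than C1-O6, and C3-C2 is further along than C1-O6 at the transition state of the acetoxymethyl member.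

At O6 itself, the charge on O6 at the transition state of the acetoxymethyl member, -0.51 e, is more negative than that at the transition state of the oxazol-2-yl member, -0.48 e. At C1 and C2 the oxazol-2-yl member carries -0.13 e on C1 at the transition state of the oxazol-2-yl member and 0.14 e on C2. At the same two atoms the acetoxymethyl member carries -0.15 e on C1 at the transition state of the acetoxymethyl member and 0.16 e on C2.

The two paths end at the products `CS[C@@H]1C=CC[C@H](c2ncco2)O1` and `CS[C@H]1C=CC[C@@H](COC(C)=O)O1`, and the reaction energy in electronic energy between the separate, relaxed molecules of the two sides at ωB97M-V/def2-TZVP//B3LYP-D3(BJ)/def2-SVP in the gas phase for the acetoxymethyl member, -27.7 kcal/mol, and that for the oxazol-2-yl member, -28.5 kcal/mol, are about the same. Finally, the barrier in electronic energy above the separated molecules at B3LYP-D3(BJ)/def2-SVP in the gas phase for the oxazol-2-yl member, 12.8 kcal/mol, is higher than that for the acetoxymethyl member, 11.3 kcal/mol.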